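`FC(F)(F)[C:9]#[N+:3][O-:5].C/[N:2]=[CH:7]/CC(F)(F)F>>C[N:2]1[C:9](C(F)(F)F)=[N:3][O:5][C@H:7]1CC(F)(F)F`

`[CH:9]#[N+:3][O-:5].C/[N:2]=[CH:7]/CC(F)(F)F>>C[N:2]1[CH:9]=[N:3][O:5][C@@H:7]1CC(F)(F)F`

The pair shown is made of two reactions of a single class: each time, from left to right as drawn, a 1,3-dipolar cycloaddition of a nitrile oxide to an imine.

Both reactions take the same imine as one partner, `C/[N:2]=[CH:7]/CC(F)(F)F`: N2 carries a methyl group, and C7 carries a hydrogen and a trifluoroethyl chain. The other partner on the left-hand side is a nitrile oxide, a chain of three atoms, C9, N3 and O5, with a formal plus charge on N3 and a formal minus charge on O5. For the trifluoromethyl member it is `[O-:5][N+:3]#[C:9]C(F)(F)F`, and for the hydrogen member it is `[CH:9]#[N+:3][O-:5]`. The right-hand side holds a single molecule each time: `C[N:2]1[C:9](C(F)(F)F)=[N:3][O:5][C@H:7]1CC(F)(F)F` for the trifluoromethyl member and `C[N:2]1[CH:9]=[N:3][O:5][C@@H:7]1CC(F)(F)F` for the hydrogen member. In each, the two partners are joined in a ring of five atoms, N2, C9, N3, O5 and C7, and the formal charges are gone. Two new bonds form, C9-N2 and O5-C7. No drawn bond breaks. C9-N3, a triple bond on the left-hand side, drops to a double bond, and N2-C7 drops to a single bond. The one group that is changed stands on C9: a trifluoromethyl group in the trifluoromethyl member, a hydrogen atom in the hydrogen member. On the left-hand side, C9 is the end atom of the nitrile oxide; on the right-hand side, it is the ring carbon between N2 and N3. On each side, the changed group sits directly on an atom whose bonds change.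

The reaction energies compared are electronic ones, for the gas phase; for both members the reaction energy is taken between the separate, relaxed molecules of the two sides, right-hand side less left-hand side; a difference of 1.0 kcal/mol or less is too close to call; above that, the lower reaction energy is the more negative or less positive one; reactants and products keep the structures optimised at B3LYP-D3(BJ)/def2-SVP, at whichever level their energy is computed.

For the reaction energy at B3LYP-D3(BJ)/def2-SVP the calculation returns -45.1 kcal/mol for the trifluoromethyl member and -40.8 kcal/mol for the hydrogen member; the two differ by 4.3 kcal/mol, with the trifluoromethyl member the lower.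

The trifluoromethyl member has a reaction energy of -38.4 kcal/mol at B3LYP-D3(BJ)/def2-TZVP, the hydrogen member one of -35.4 kcal/mol; the trifluoromethyl member's reaction energy is the lower of the two, by 3.0 kcal/mol.

The difference, the hydrogen member's reaction energy less the trifluoromethyl member's, is what a formal exchange would cost or give: the hydrogen member's reaction forwards together with the trifluoromethyl member's backwards.

The shifts from B3LYP-D3(BJ)/def2-SVP to B3LYP-D3(BJ)/def2-TZVP are +6.7 kcal/mol (the trifluoromethyl member) and +5.4 kcal/mol (the hydrogen member): the difference goes from +4.3 kcal/mol to +3.0 kcal/mol, a change of 1.3 kcal/mol.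

Within the class (81 counted pairs from 67 reactions), one reaction energy shifts by 5.4 kcal/mol and a pair's difference by 0.6 kcal/mol (median sizes); in eight pairs out of ten the difference changes by 1.3 kcal/mol at most; a lower member is named at B3LYP-D3(BJ)/def2-SVP in 67 pairs; at B3LYP-D3(BJ)/def2-TZVP that member stays lower in 59, gives way in none, and the call is too close in 8; this pair is one of the pairs counted for the class.

In the case of one more pair from this class, the difference at B3LYP-D3(BJ)/def2-SVP is kept as the estimate at B3LYP-D3(BJ)/def2-TZVP, with 1.3 kcal/mol either way covering eight cases out of ten; of the 67 ranked pairs the ranking survives in 59; a difference changes by 0.6 kcal/mol in the median, a reaction energy on its own shifts by 5.4 kcal/mol: at least twice as much; whether either level is right in itself, these counts do not say.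

This pair: a change of 1.3 kcal/mol in the difference, within the 1.3 kcal/mol that covers eight pairs in ten; the trifluoromethyl member stays the lower member, at B3LYP-D3(BJ)/def2-SVP and at B3LYP-D3(BJ)/def2-TZVP.

How often such an estimate holds was counted on some computed cases of the class; for further cases it may hold less often.

B3LYP-D3(BJ)/def2-TZVP puts the reaction energies too high: on the same geometries ωB97M-V/def2-TZVP gives -49.5 kcal/mol for the trifluoromethyl member and -44.5 kcal/mol for the hydrogen member.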